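`c1ccc(-c2cccc([C:6]3=[CH:1][C:9](=[O:10])[C:7](=[O:8])[O:2]3)c2)nc1`

Question: which bonds does this step change, and between which atoms? Carbonyl groups stand on C7 and C9, two atoms bonded to each other, and an aryl group stands on C6, in the step `c1ccc(-c2cccc([C:6]3=[CH:1][C:9](=[O:10])[C:7](=[O:8])[O:2]3)c2)nc1>>c1ccc(-c2cccc([C:6]([CH:1]=[C:9]=[O:10])=[O:2])c2)nc1.[C-:7]#[O+:8]`. As drawn, from left to right, this step is a loss of carbon monoxide from a furan-2,3-dione to an alpha-oxoketene.

The reactant, `[O:10]=[C:9]1[CH:1]=[C:6](c2cccc(-c3ccccn3)c2)[O:2][C:7]1=[O:8]`, holds a five-membered ring of four carbons and one oxygen. In that ring C7 carries O8 and is bonded to O2 and to C9, the two atoms it parts from in this step. C6 and C1 share the ring's double bond, and C1 bears a hydrogen. The aryl group on C6 is a phenyl ring, and in the meta position it carries a pyridine ring, joined through the carbon next to the nitrogen.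

The product side holds two molecules. One is the open chain `O=C=CC(=O)c1cccc(-c2ccccn2)c1`, and the other is carbon monoxide, `[C-:7]#[O+:8]`, made up of C7 and O8, drawn with a negative formal charge on C7 and a positive one on O8.

Two bonds break, O2-C7 and C7-C9, and the five-membered ring is gone. No new bond joins two atoms that were unbonded on the reactant side. O2-C6 rises to a double bond, which turns O2 from a ring oxygen into the carbonyl oxygen on C6. C1-C6 drops to a single bond. C9-C1 rises to a double bond, giving the ketene unit that ends in O10. C7-O8 rises from a double bond to a triple bond.

The class is one in which one molecule becomes two; for both reaction energies the reactant side's energy is taken off the product side's: a difference between the separate, relaxed molecules of the two sides; energies, geometries and harmonic frequencies alike come from B3LYP-D3(BJ)/def2-SVP, gas phase. A correction of -4.4 kcal/mol leads from this step's reaction energy of 22.4 kcal/mol in electronic energy to 18.0 kcal/mol with zero-point energy. The correction is a change in zero-point energy, the energy that every vibration keeps even at absolute zero: one molecule ends as two, so some vibrations have turned into free motion, and the product side holds less zero-point energy. Class aside, over 8,144 computed steps in which one molecule becomes two, none larger than 24 non-hydrogen atoms, the corrections have their median at -3.8 kcal/mol; -5.0 kcal/mol to -2.4 kcal/mol holds four in five; for any such step of a class not counted here: take 3.8 kcal/mol off its electronic reaction energy; margin 1.4 kcal/mol. For the 350 steps counted in this class alone the correction has a median of -4.3 kcal/mol and spans -4.5 kcal/mol to -3.9 kcal/mol in four cases of five; the step told here stands inside that range. To estimate the reaction energy with zero-point energy of a further step of this class, take 4.3 kcal/mol off its electronic reaction energy and allow 0.4 kcal/mol, that range's farthest reach from its median; neither margin says how accurate a reaction energy is at this level: each measures the spread of the correction. This step by the coarser rule: 18.6 kcal/mol, against 18.0 kcal/mol from the calculation, a gap of 0.6 kcal/mol, inside that rule's margin of 1.4 kcal/mol. With the class known, 22.4 kcal/mol less 4.3 kcal/mol comes to 18.1 kcal/mol, which leaves 0.1 kcal/mol to the computed 18.0 kcal/mol, inside the class's margin of 0.4 kcal/mol; the nearer estimate is the class's. This step's electronic reaction energy is better taken from ωB97M-V/def2-TZVP, which on the same geometries gives +14.4 kcal/mol.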